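`NC(=O)[C@@:5]1([CH3:8])N[CH2:1]1`

Before any number is trusted, the bookkeeping of bonds has to be clear. C8-H1 forms, C1-H1 breaks and C8-C5 breaks, and the drawn structures show that C5-C1 rises to a double bond. The whole step is `NC(=O)[C@@:5]1([CH3:8])N[CH2:1]1>>[CH4:8].NC(=O)[C:5]1=[CH:1]N1`.

What does that mean for the molecule? The reactant `[CH3:8][C@@:5]1(C(N)=O)[CH2:1]N1` is a three-membered ring of two carbon atoms and one nitrogen atom. C5 carries the methyl group C8 and the amide group. C1 is the neighbouring ring carbon and carries H1. The methyl carbon leaves C5 and takes H1 along from C1, so methane, `[CH4:8]`, departs, and the ring that remains is `NC(=O)[C:5]1=[CH:1]N1`. At the saddle point the reacting atoms C8, H1, C1 and C5 form a ring of four atoms.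

A sceptic asks next what has to be fixed before an energy means anything. What kind of energy is it, in which medium, and from which point is the climb counted? The convention is stated once: what follows is electronic energy at B3LYP-D3(BJ)/def2-SVP in the gas phase wherever nothing else is named, with each barrier counted from the minimum at the reactant end of the path. The saddle point and the minima on both sides were optimised at B3LYP-D3(BJ)/def2-SVP, and every other level enters as a single point on those geometries.

How high is the climb over this four-atom ring, and how much does the answer depend on who is asked? According to the calculation, on the geometries optimised at B3LYP-D3(BJ)/def2-SVP, the saddle point's and those of the minima on both sides, the barrier in electronic energy above the minimum at the reactant end of the path in the gas phase comes to 127.2 kcal/mol at B3LYP/def2-SVP, 127.8 kcal/mol at M06-2X/def2-TZVP and 126.9 kcal/mol at B3LYP-D3(BJ)/def2-SVP.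

What lies at the other end of the path? For the geometry's own level the calculation gives a reaction energy of 65.8 kcal/mol in electronic energy between the minima at the two ends of the path at B3LYP-D3(BJ)/def2-SVP in the gas phase. The same functional stripped of its correction term gives a reaction energy of 64.0 kcal/mol in electronic energy between the minima at the two ends of the path at B3LYP/def2-SVP//B3LYP-D3(BJ)/def2-SVP in the gas phase. The other functional with its own basis set gives a reaction energy of 65.7 kcal/mol in electronic energy between the minima at the two ends of the path at M06-2X/def2-TZVP//B3LYP-D3(BJ)/def2-SVP in the gas phase.

How does each change of level count for the barrier? In the calculation, going from B3LYP-D3(BJ)/def2-SVP to B3LYP/def2-SVP//B3LYP-D3(BJ)/def2-SVP, in electronic energy in the gas phase, moves the barrier, counted from the minimum at the reactant end of the path, by 0.3 kcal/mol, which counts as about the same. Likewise, going from B3LYP-D3(BJ)/def2-SVP to M06-2X/def2-TZVP//B3LYP-D3(BJ)/def2-SVP, in electronic energy in the gas phase, moves the barrier, counted from the minimum at the reactant end of the path, by 0.9 kcal/mol, which counts as about the same.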